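What does the step `CC[C:9](/[CH:3]=[N:1]/c1ccc([N+](=O)[O-])cc1)=[N+:4]=[N-:7]>>CC[c:9]1[cH:3][n:1](-c2ccc([N+](=O)[O-])cc2)[n:7][n:4]1` make and unmake between its labelled atoms, and what is each molecule?

C9 carries an ethyl group, C3 carries one hydrogen, and N1 carries a para-nitrophenyl group. As drawn, from left to right, this step is a ring closure of an alpha-diazoimine to a 1,2,3-triazole.

The molecule on the left is an open chain. Its diazo group is attached at C9 through N4 and ends in N7, with a formal positive charge on N4 and a formal negative charge on N7. C9 is joined to C3 by a single bond, and C3 is the carbon of the imine, whose double bond runs to N1. N1 and N7 are the two ends of this chain, and on the left no bond joins them.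

The molecule on the right is a triazole, a five-membered ring of three nitrogen atoms and two carbon atoms. One molecule stands on each side of the arrow, and the two hold the same atoms. The one new bond is N1-N7, which closes the ring. In the ring, N7 lies between N1 and N4, and C3 lies between N1 and C9. The formal charges on N4 and N7 are gone on this side. As drawn, no bond breaks outright. In a drawing of the ring with localised double bonds, N1-C3 and C9-N4 drop to single bonds and C3-C9 rises to a double bond.

In this class one molecule becomes another; the two reaction energies told here are taken between the minima at the two ends of the path, as the product side's energy less the reactant side's; energies, geometries and harmonic frequencies alike come from B3LYP-D3(BJ)/def2-SVP, gas phase; free energies are for ideal gases at 298.15 K, each species at 1 atm; the entropy term of a correction is minus that temperature times the change of entropy, so a loss of entropy gives it a plus sign. The electronic reaction energy of this step, -18.3 kcal/mol, becomes -15.2 kcal/mol in free energy: the correction amounts to +3.1 kcal/mol. The entropy term, taken alone, is +1.9 kcal/mol: the number of molecules does not change, so translation stays and most of rotation too; zero-point energy and thermal enthalpy make up the other +1.2 kcal/mol of the correction. For the 676 computed steps of whatever class in which one molecule becomes another, the largest with 25 non-hydrogen atoms, the middle one of the corrections is +0.7 kcal/mol; four in five stay between -1.7 kcal/mol and +3.7 kcal/mol; a step of an unknown class can go by the rule by the count of molecules: its electronic reaction energy alone, with a margin of 3.7 kcal/mol. Taken by itself, this class has 39 counted steps with a median correction of +3.4 kcal/mol, and +2.9 kcal/mol to +3.9 kcal/mol holds four in five; this step lies inside that range. The reaction energy in free energy of a further step of this class is estimated as its electronic reaction energy plus 3.4 kcal/mol, the margin being 0.5 kcal/mol, and at least four in five of the counted corrections lie that near the median; it is the correction's spread that the margin measures: how accurate the reaction energy is at this level is another matter. On this step the rule by the count of molecules adds nothing: -18.3 kcal/mol against -15.2 kcal/mol computed, 3.1 kcal/mol apart, inside the count's margin of 3.7 kcal/mol. With the class known, -18.3 kcal/mol plus 3.4 kcal/mol comes to -14.9 kcal/mol, which leaves 0.3 kcal/mol to the computed -15.2 kcal/mol, inside the class's margin of 0.5 kcal/mol; on this step the class's rule is the closer of the two.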